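`C1CC1[NH2+:5][BH3-:1].CC(C)[N:8]=[CH2:7]>>C1CC1[NH:5][BH2:1].CC(C)[NH:8][CH3:7]`

`C1CC1[NH2+:5][BH3-:1].N#CC[N:8]=[CH2:7]>>C1CC1[NH:5][BH2:1].N#CC[NH:8][CH3:7]`

One class holds both reactions shown: taken from left to right as drawn, either one is a transfer of two hydrogens from an amine borane to an imine.

The single change between the two reactions is the group on N8: an isopropyl group in the isopropyl member, a cyanomethyl group in the cyanomethyl member. Two molecules stand on the left-hand side of each reaction. One is an amine borane with a cyclopropyl ring on N5, a formal positive charge on N5 and a formal negative charge on B1; H5 sits on N5 and H1 on B1. The other is an imine, with a double bond between N8 and its methylene end, C7. Two molecules also stand on the right-hand side: one contains the N5 and B1 atoms, now without H5 and H1 and without formal charges, and the other is a secondary amine containing N8 and C7. The right-hand side has two bonds that the left-hand side lacks, H5-N8 and H1-C7. Two bonds are gone, H5-N5 and B1-H1. C7-N8 drops to a single bond. On both sides the changed group sits directly on N8, an atom whose bonds change, and next to C7 through that atom. In the cyanomethyl member a methylene carbon links N8 to the cyano group; in the isopropyl member the carbon on N8 bears two methyl groups.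

For both members the reaction energy is taken between the separate, relaxed molecules of the two sides, right-hand side less left-hand side; lower means more negative or less positive, and a lower member is named only where the two differ by more than 1.0 kcal/mol; the four reaction energies are electronic energies, computed at B3LYP-D3(BJ)/def2-SVP; the four numbers rest on the structures optimised in the gas phase. The isopropyl member has a reaction energy of -29.7 kcal/mol in the gas phase, the cyanomethyl member one of -34.7 kcal/mol; the two differ by 5.0 kcal/mol, with the cyanomethyl member the lower. In a conductor-like polarizable continuum model of acetonitrile the reaction energy of the isopropyl member is -21.5 kcal/mol and that of the cyanomethyl member -26.2 kcal/mol: the cyanomethyl member is lower in reaction energy by 4.7 kcal/mol. The difference, the cyanomethyl member's reaction energy less the isopropyl member's, is what a formal exchange would cost or give: the cyanomethyl member's reaction forwards together with the isopropyl member's backwards. From the gas phase to the conductor-like model of acetonitrile, +8.2 kcal/mol is the shift of the isopropyl member's reaction energy and +8.5 kcal/mol that of the cyanomethyl member's; the difference reads -5.0 kcal/mol in the gas phase and -4.7 kcal/mol in the conductor-like model of acetonitrile and so changes by 0.3 kcal/mol. In this class, where 151 pairs of 125 reactions are counted, this change of medium shifts a reaction energy by 10.8 kcal/mol and the difference within a pair by 0.5 kcal/mol, median sizes; in eight pairs out of ten the difference changes by at most 1.1 kcal/mol; a lower member can be named in the gas phase in 95 pairs: in the conductor-like model of acetonitrile the same member is lower in 91, the other in none, and the call is too close in 4; this pair is part of that count. Given a further pair from this class, take the difference as it stands in the gas phase and use that value in the conductor-like model of acetonitrile: eight pairs out of ten stay within 1.1 kcal/mol; in 91 of the 95 ranked pairs the lower member stays the same; single reaction energies are shifted at least twice as much, 10.8 kcal/mol against 0.5 kcal/mol in the median; the 1.1 kcal/mol reflects how the differences scatter, not how accurate the continuum model is. The rule, applied to this pair, misses by 0.3 kcal/mol, within the 1.1 kcal/mol allowed; and the cyanomethyl member keeps the lower reaction energy from the gas phase to the conductor-like model of acetonitrile.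

How often such an estimate holds was counted on some computed cases of the class; for further cases it may hold less often.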